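Student: If I take one saddle point and change the level of theory, what happens to the barrier of this step?

Tutor: Start with the drawing, because everything else hangs on it: `CC[C:5]#[N+:6][N-:9]C.CC(C)[C:8]#[CH:1]>>CC[c:5]1[n:6][n:9](C)[cH:1][c:8]1C(C)C`. On the left, C5 bears an ethyl group and is triple-bonded to N6, which carries the formal plus charge. N9, the neighbour of N6, carries the formal minus charge and a methyl group. In the second molecule, C8 bears an isopropyl group, C1 bears a hydrogen atom, and a triple bond joins the two. The product is drawn with a five-membered ring, and each of those groups stays on its own atom. C5-C8 forms and N9-C1 forms, so two new bonds close the ring.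

As drawn, from left to right, this step is a 1,3-dipolar cycloaddition of a nitrile imine to an alkyne.

The saddle point and the minima on both sides were optimised at B3LYP-D3(BJ)/def2-SVP, and every other level here is a single point on those geometries. Unless something else is named, an energy here is an electronic energy at B3LYP-D3(BJ)/def2-SVP in the gas phase and a barrier is counted from the separated molecules. Now we can put your question in two parts. Which way does each of the other levels shift the barrier, and by how much? And what height does each level then give?

Take the shifts first, beginning with the level that keeps the basis set of the geometry's own level. In electronic energy in the gas phase, the change from B3LYP-D3(BJ)/def2-SVP to PBE0-D3(BJ)/def2-SVP//B3LYP-D3(BJ)/def2-SVP moves the barrier, counted from the separated molecules, by 0.3 kcal/mol: the two values count as about the same. Next come two levels that share a functional and differ in basis set. For the first of these, in electronic energy in the gas phase, the change from B3LYP-D3(BJ)/def2-SVP to M06-2X/6-31G(d)//B3LYP-D3(BJ)/def2-SVP raises the barrier, counted from the separated molecules, by 1.8 kcal/mol. For its partner, in electronic energy in the gas phase, the change from B3LYP-D3(BJ)/def2-SVP to M06-2X/6-311+G(d,p)//B3LYP-D3(BJ)/def2-SVP raises the barrier, counted from the separated molecules, by 3.2 kcal/mol. One level remains, and for it, in electronic energy in the gas phase, the change from B3LYP-D3(BJ)/def2-SVP to ωB97X-D/6-311+G(d,p)//B3LYP-D3(BJ)/def2-SVP raises the barrier, counted from the separated molecules, by 3.5 kcal/mol.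

Now for the heights themselves, in that same order. The geometry's own level starts us off with a barrier of 4.7 kcal/mol in electronic energy above the separated molecules at B3LYP-D3(BJ)/def2-SVP in the gas phase. The calculation then has a barrier of 4.4 kcal/mol in electronic energy above the separated molecules at PBE0-D3(BJ)/def2-SVP//B3LYP-D3(BJ)/def2-SVP in the gas phase. The pair comes next, first with a barrier of 6.5 kcal/mol in electronic energy above the separated molecules at M06-2X/6-31G(d)//B3LYP-D3(BJ)/def2-SVP in the gas phase. Its partner gives a barrier of 7.9 kcal/mol in electronic energy above the separated molecules at M06-2X/6-311+G(d,p)//B3LYP-D3(BJ)/def2-SVP in the gas phase. The series closes with a barrier of 8.2 kcal/mol in electronic energy above the separated molecules at ωB97X-D/6-311+G(d,p)//B3LYP-D3(BJ)/def2-SVP in the gas phase.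

You can ask the same thing of the whole step: how much energy lies between the two sides of the drawing? The geometry's own level has a reaction energy of -109.8 kcal/mol in electronic energy between the separate, relaxed molecules of the two sides at B3LYP-D3(BJ)/def2-SVP in the gas phase. Taking the levels in the same order, the next entry is a reaction energy of -120.8 kcal/mol in electronic energy between the separate, relaxed molecules of the two sides at PBE0-D3(BJ)/def2-SVP//B3LYP-D3(BJ)/def2-SVP in the gas phase. The pair gives first a reaction energy of -115.0 kcal/mol in electronic energy between the separate, relaxed molecules of the two sides at M06-2X/6-31G(d)//B3LYP-D3(BJ)/def2-SVP in the gas phase. Then comes a reaction energy of -109.0 kcal/mol in electronic energy between the separate, relaxed molecules of the two sides at M06-2X/6-311+G(d,p)//B3LYP-D3(BJ)/def2-SVP in the gas phase. The remaining level gives a reaction energy of -111.9 kcal/mol in electronic energy between the separate, relaxed molecules of the two sides at ωB97X-D/6-311+G(d,p)//B3LYP-D3(BJ)/def2-SVP in the gas phase.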